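If one saddle point is taken to several levels of theory, what barrier does each level give for this step?

Good question, and the place to begin is the drawing, before any number: `N#CC[N:4]=[N+:2]=[N-:9].COC(=O)CC[C:6]#[CH:5]>>COC(=O)CC[c:6]1[n:9][n:2][n:4](CC#N)[cH:5]1`. On the left, read along the azide chain. N4 carries a methylene group, and that methylene carries the cyano group. N2 bears a formal positive charge and N9 a formal negative one. Now the alkyne. C5 is its end carbon and carries a hydrogen, while C6 carries a chain of two methylene groups that ends in the methyl ester group. On the right, N4 is bonded to C5 and N9 is bonded to C6. Those are the two new bonds, N4-C5 and N9-C6. The product holds a ring of five atoms, three of them nitrogens in a row.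

The step drawn here, read from left to right, is a 1,3-dipolar cycloaddition of an azide to an alkyne.

Next, where do the structures come from? The saddle point and the minima on both sides were optimised at B3LYP-D3(BJ)/def2-SVP in the gas phase. Every other level below is a single point on those geometries. That leaves three open questions for us. What barrier does each level give? What reaction energy does each level give? And how large is each shift against the geometry's own level?

Let us fix the convention before the first energy: unless something else is named, barriers are counted from the separated molecules and given in electronic energy, in the gas phase, at B3LYP-D3(BJ)/def2-SVP. Our reference for this saddle point is a barrier of 11.8 kcal/mol in electronic energy above the separated molecules at B3LYP-D3(BJ)/def2-SVP in the gas phase. Take one functional at a time, beginning with the first single point, which gives a barrier of 19.7 kcal/mol in electronic energy above the separated molecules at B3LYP/def2-SVP//B3LYP-D3(BJ)/def2-SVP in the gas phase. Moving to the second functional, we meet a barrier of 17.0 kcal/mol in electronic energy above the separated molecules at M06-2X/6-31G(d)//B3LYP-D3(BJ)/def2-SVP in the gas phase. Keeping that functional and changing the basis set, the calculation arrives at a barrier of 21.7 kcal/mol in electronic energy above the separated molecules at M06-2X/def2-TZVP//B3LYP-D3(BJ)/def2-SVP in the gas phase.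

Now the reaction energies, in the same order. The whole step starts from a -76.7 kcal/mol reaction energy in electronic energy between the separate, relaxed molecules of the two sides at B3LYP-D3(BJ)/def2-SVP in the gas phase. Beside it stands a -70.3 kcal/mol reaction energy in electronic energy between the separate, relaxed molecules of the two sides at B3LYP/def2-SVP//B3LYP-D3(BJ)/def2-SVP in the gas phase. Then comes a -81.0 kcal/mol reaction energy in electronic energy between the separate, relaxed molecules of the two sides at M06-2X/6-31G(d)//B3LYP-D3(BJ)/def2-SVP in the gas phase. The list closes with a -72.1 kcal/mol reaction energy in electronic energy between the separate, relaxed molecules of the two sides at M06-2X/def2-TZVP//B3LYP-D3(BJ)/def2-SVP in the gas phase.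

Back to the saddle point for the third question, the shifts. Take the dispersion term to begin with: at B3LYP-D3(BJ)/def2-SVP, in electronic energy, the D3(BJ) dispersion term lowers the barrier, counted from the separated molecules, by 7.9 kcal/mol. For the next single point, set against B3LYP-D3(BJ)/def2-SVP, M06-2X/6-31G(d)//B3LYP-D3(BJ)/def2-SVP raises the barrier, counted from the separated molecules, by 5.2 kcal/mol; both barriers are in electronic energy in the gas phase. And for the remaining one, set against B3LYP-D3(BJ)/def2-SVP, M06-2X/def2-TZVP//B3LYP-D3(BJ)/def2-SVP raises the barrier, counted from the separated molecules, by 9.9 kcal/mol; both barriers are in electronic energy in the gas phase.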